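`C[C@@H:6](C1OCCO1)[C:2](=O)[CH:1]=[N+:3]=[N-:9]>>C[C@@H:6](C1OCCO1)[CH:1]=[C:2]=O.[N:3]#[N:9]`

`C[C@@H:6](C1CCCC1)[C:2](=O)[CH:1]=[N+:3]=[N-:9]>>C[C@@H:6](C1CCCC1)[CH:1]=[C:2]=O.[N:3]#[N:9]`

The two reactions drawn here belong to one class: read from left to right, each is a Wolff rearrangement.

What stays the same in the 1,3-dioxolan-2-yl member and the cyclopentyl member is the reacting end of the molecule. Each starting material is an alpha-diazo ketone. The carbonyl carbon C2 carries its oxygen and is joined on one side to the diazo carbon C1, which holds one hydrogen and the N3-N9 unit. On its other side C2 is joined to C6, a saturated carbon bearing a hydrogen and a methyl group. In both reactions C6-C2 breaks, C6-C1 forms and C1-N3 breaks, while C2-C1 rises to a double bond and N3-N9 to a triple bond. N3 and N9 leave as a molecule of nitrogen. The other product is a ketene, with C1 double-bonded to C2 and C2 double-bonded to its oxygen.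

The one group that is changed sits directly on C6, an atom that loses one bond and gains another. The 1,3-dioxolan-2-yl member has a five-membered ring there with two oxygens in it, attached through the carbon between them. The cyclopentyl member has a five-membered ring of carbons alone.

Both kinds of energy are asked on one set of geometries, optimised at B3LYP-D3(BJ)/def2-SVP, with the harmonic frequencies from there; which barrier is the lower is said only for gaps over 1.0 kcal/mol; the two barriers have one kind of zero: the reactant at its lowest located minimum; the numbers compared are barriers at B3LYP-D3(BJ)/def2-SVP in the gas phase; to get the zero-point-corrected energy, the harmonic vibrations' zero-point energy is added to the electronic energy.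

The 1,3-dioxolan-2-yl member's barrier stands at 43.2 kcal/mol and the cyclopentyl member's at 42.0 kcal/mol in electronic energy: the two lie 1.2 kcal/mol apart, and the cyclopentyl member has the lower barrier.

The barriers in the zero-point-corrected energy are 39.4 kcal/mol for the 1,3-dioxolan-2-yl member and 38.7 kcal/mol for the cyclopentyl member; the gap, 0.7 kcal/mol, is too close to call.

The 1,3-dioxolan-2-yl member's barrier moves by -3.8 kcal/mol from electronic energy to the zero-point-corrected energy, the cyclopentyl member's by -3.3 kcal/mol; with its sign, as the cyclopentyl member's barrier less the 1,3-dioxolan-2-yl member's, the gap reads -1.2 kcal/mol and then -0.7 kcal/mol: a move of 0.5 kcal/mol.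

For the 135 pairs counted in this class, which 108 reactions make up, the sizes of the moves have these medians: 3.7 kcal/mol for a barrier, 0.2 kcal/mol for a gap; for eight of ten gaps the move is 0.4 kcal/mol or less; 64 of the pairs have a gap that is called in electronic energy: in the zero-point-corrected energy the order is kept in 54 of these, turned round in none and too close to call in 10; the count holds this pair too.

Where a further pair of the class comes in, the gap in the zero-point-corrected energy is estimated as the gap in electronic energy, plus or minus 0.4 kcal/mol in eight cases of ten; the barriers themselves move at least twice as far: 3.7 kcal/mol in the median against 0.2 kcal/mol; the 0.4 kcal/mol comes from the spread of the gaps' moves and holds nothing of the error of the harmonic treatment.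

Here the gap moves by 0.5 kcal/mol and so lies beyond the 0.4 kcal/mol that eight of ten keep; the pair's order, called in electronic energy, comes too close to call in the zero-point-corrected energy.

How often such an estimate holds was counted on some computed cases of the class; for further cases it may hold less often.

On the same geometries the more reliable ωB97M-V/def2-TZVP gives electronic barriers of 31.6 kcal/mol for the 1,3-dioxolan-2-yl member and 33.7 kcal/mol for the cyclopentyl member. By those values the 1,3-dioxolan-2-yl member has the lower barrier, the reverse of the order found above. With zero-point energy, by the same corrections as above, they become 27.8 kcal/mol for the 1,3-dioxolan-2-yl member and 30.4 kcal/mol for the cyclopentyl member, so there the 1,3-dioxolan-2-yl member has the lower barrier.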